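My notes quote several numbers for the barrier of one saddle point, so what does "the barrier" actually mean?

Let us take one case and start from the drawing. The ring of `C[C:7]1=[C:4](Cl)[C:9](=[O:2])[C:8](=[O:6])[O:3]1` has five members. C7 carries the methyl group and is bonded to the ring oxygen O3, and its neighbour C4 carries the chlorine. C9 and C8 are adjacent carbonyl carbons, with O2 on C9 and O6 on C8, and C8 is also bonded to O3. So C8 stands between the two bonds that must break.

As drawn, from left to right, this step is a loss of carbon monoxide from a furan-2,3-dione to an alpha-oxoketene.

Reading the drawing from left to right, O3-C8 breaks and C8-C9 breaks, and C8 leaves with O6 as `[C-]#[O+]`. The rest of the ring opens into `C[C:7](=[O:3])[C:4](Cl)=[C:9]=[O:2]`: O3-C7 rises to a double bond, C9-C4 rises to a double bond, and C4-C7 drops to a single bond.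

Three questions are open now. How high is the saddle point of this step? From which point on the path is the climb counted? And what happens to the number when the same geometries go to other levels of theory?

Here is the convention for what comes: the level is ωB97M-V/def2-TZVP//B3LYP-D3(BJ)/def2-SVP in the gas phase and the energies are given in electronic energy, unless something else is named; a barrier is counted from the reactant at its lowest located minimum. For the climb to the saddle point, the calculation gives a barrier of 30.5 kcal/mol in electronic energy above the reactant at its lowest located minimum at ωB97M-V/def2-TZVP//B3LYP-D3(BJ)/def2-SVP in the gas phase.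

Now the starting point. The left side of this step holds one molecule. The path itself has a minimum at its reactant end, a starting point of its own. Taken from this starting point, the step has a barrier of 30.5 kcal/mol in electronic energy above the minimum at the reactant end of the path at ωB97M-V/def2-TZVP//B3LYP-D3(BJ)/def2-SVP in the gas phase.

Next comes the level of theory. The geometries stay as they are, and the energy is evaluated again with other methods. On the geometries optimised at B3LYP-D3(BJ)/def2-SVP, the saddle point's and those of the minima on both sides, the barrier in electronic energy above the reactant at its lowest located minimum in the gas phase comes to 30.7 kcal/mol at B3LYP-D3(BJ)/def2-SVP, 27.6 kcal/mol at B3LYP-D3(BJ)/def2-TZVP, 31.6 kcal/mol at M06-2X/def2-TZVP, 32.0 kcal/mol at ωB97X-D/6-311+G(d,p) and 30.5 kcal/mol at ωB97M-V/def2-TZVP.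

Each of these numbers can be set against the first in that list, which belongs to the level of the geometry. Taking them in turn, in electronic energy in the gas phase, the change from B3LYP-D3(BJ)/def2-SVP to B3LYP-D3(BJ)/def2-TZVP//B3LYP-D3(BJ)/def2-SVP lowers the barrier, counted from the reactant at its lowest located minimum, by 3.1 kcal/mol. Next, in electronic energy in the gas phase, the change from B3LYP-D3(BJ)/def2-SVP to M06-2X/def2-TZVP//B3LYP-D3(BJ)/def2-SVP moves the barrier, counted from the reactant at its lowest located minimum, by 1.0 kcal/mol, which counts as about the same. And last, in electronic energy in the gas phase, the change from B3LYP-D3(BJ)/def2-SVP to ωB97X-D/6-311+G(d,p)//B3LYP-D3(BJ)/def2-SVP raises the barrier, counted from the reactant at its lowest located minimum, by 1.3 kcal/mol.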